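`CC(=O)[N-:2]/[N+:1](C)=[N:6]/C.C=CC[CH:5]=[CH2:4]>>C=CC[C@@H:5]1[N:2](C(C)=O)[N:1](C)[N:6](C)[CH2:4]1`

`C/[N:6]=[N+:1](\C)[N-:2]C(=O)C(F)(F)F.C=CC[CH:5]=[CH2:4]>>C=CC[C@H:5]1[N:2](C(=O)C(F)(F)F)[N:1](C)[N:6](C)[CH2:4]1`

Taken from left to right as drawn, the one reaction is a 1,3-dipolar cycloaddition of an azimine to an alkene and so is the other.

The acetyl member and the trifluoroacetyl member share the same alkene partner and the same chain of three nitrogens. On the left-hand side of each stand two separate molecules. One is a five-carbon chain with a double bond at each end, and C4-C5 is one of those double bonds. The other is the azimine, with N6, N1 and N2 in a row, a methyl group on N6 and another on N1. N1 is double-bonded to N6 and carries the formal plus charge, while N2 carries the formal minus charge. On the right-hand side of each stands one neutral molecule, built on a five-membered ring of N2, N1, N6, C4 and C5, and C5 bears an allyl group. Two bonds form: N6-C4 and N2-C5. N6-N1 drops to a single bond, and C4-C5 drops to a single bond. The formal charges on N1 and N2 are gone.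

The one group that is changed is the acyl group on N2: acetyl in the acetyl member, trifluoroacetyl in the trifluoroacetyl member. Its carbonyl carbon is bonded directly to N2 on the left-hand side and on the right-hand side. N2 is one of the atoms whose bonds change. The two groups differ at the carbon attached to that carbonyl carbon, which stands between it and N2: this carbon holds three hydrogens in the acetyl member and three fluorines in the trifluoroacetyl member.

Lower means further towards the negative; at 1.0 kcal/mol or less apart, two reaction energies are too close to call; reactants and products keep the structures optimised at B3LYP-D3(BJ)/def2-SVP, where their harmonic frequencies are computed as well; the four reaction energies are computed at B3LYP-D3(BJ)/def2-SVP for the gas phase; both reaction energies are defined alike: the difference between the separate, relaxed molecules of the two sides, with the left-hand side subtracted; in the free energies the temperature is 298.15 K and each molecule is an ideal gas at 1 atm; a product that is one molecule has less free motion than the two reactants had, and only the free energy counts that loss of entropy.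

The reaction energies in electronic energy are -52.2 kcal/mol (the acetyl member) and -44.7 kcal/mol (the trifluoroacetyl member); the difference comes to 7.5 kcal/mol, and the lower value belongs to the acetyl member.

The acetyl member's reaction energy in free energy amounts to -32.6 kcal/mol, the trifluoroacetyl member's to -25.4 kcal/mol, so that the acetyl member lies 7.2 kcal/mol lower.

The difference, the trifluoroacetyl member's reaction energy less the acetyl member's, is what a formal exchange would cost or give: the trifluoroacetyl member's reaction forwards together with the acetyl member's backwards.

Between electronic energy and free energy the shifts in reaction energy are +19.6 kcal/mol for the acetyl member, +19.3 kcal/mol for the trifluoroacetyl member: the difference goes from +7.5 kcal/mol to +7.2 kcal/mol, a change of 0.3 kcal/mol.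

Within the class (289 counted pairs from 214 reactions), the median sizes are 19.2 kcal/mol for the shift of a reaction energy and 0.6 kcal/mol for the change of a difference; in eight pairs out of ten the change stays at 1.0 kcal/mol or less; of 224 pairs with a lower member in electronic energy, that member is still the lower in free energy in 208, the other one in none, and the call is too close in 16; this pair is part of that count.

For one more pair from the class, take the difference as it stands in electronic energy and use that value in free energy: eight pairs out of ten stay within 1.0 kcal/mol; of the 224 ranked pairs the ranking survives in 208; the 0.6 kcal/mol of a difference compares with 19.2 kcal/mol for a reaction energy on its own: at least double; the accuracy of the harmonic treatment is not what these counts test.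

For this pair the rule is off by 0.3 kcal/mol, a miss within the 1.0 kcal/mol that covers eight pairs in ten; the acetyl member stays the lower member, in electronic energy and in free energy.

How often such an estimate holds was counted on some computed cases of the class; for further cases it may hold less often.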